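Two bonds have to be made in `CC(=O)[CH:8]=[N+:9]=[N-:4].CN(C)C(=O)[C:2]#[CH:7]>>CC(=O)[C@H:8]1[N:9]=[N:4][CH:7]=[C:2]1C(=O)N(C)C`: C8-C2 forms and N4-C7 forms. As drawn, nothing breaks outright. C8-N9 drops to a single bond, and C2-C7 is drawn triple on the left and double on the right. Reading the labels off: C8 carries the acetyl group and one hydrogen, C2 carries the dimethylamide group, and C7 is the alkyne end with its own hydrogen. In the product, C8, N9, N4, C7 and C2 make up a ring of five atoms, and C8 is its one stereocentre.

As drawn, from left to right, this step is a 1,3-dipolar cycloaddition of a diazo compound to an alkyne.

At the saddle point the reacting atoms form a ring of five atoms. That saddle point and the minima on both sides were optimised at B3LYP-D3(BJ)/def2-SVP, and every other level in these notes is a single point on those geometries. So, two open questions for later me. How high is the saddle point, and how far does that number differ from level to level? What reaction energy stands beside each barrier?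

Unless the sentence names something else, read every energy as electronic energy at B3LYP-D3(BJ)/def2-SVP in the gas phase and every barrier as measured from the separated molecules.

Reference for everything below: the calculation yields a barrier that comes to 10.7 kcal/mol above the separated molecules, in electronic energy at B3LYP-D3(BJ)/def2-SVP in the gas phase. Beside it stands a -48.7 kcal/mol reaction energy between the separate, relaxed molecules of the two sides, in electronic energy at B3LYP-D3(BJ)/def2-SVP in the gas phase.

Same functional name, second basis set: what happens with B3LYP-D3(BJ)/def2-TZVP? The saddle point now comes with a barrier that comes to 14.8 kcal/mol above the separated molecules, in electronic energy at B3LYP-D3(BJ)/def2-TZVP//B3LYP-D3(BJ)/def2-SVP in the gas phase. For the step as a whole there is a -42.4 kcal/mol reaction energy between the separate, relaxed molecules of the two sides, in electronic energy at B3LYP-D3(BJ)/def2-TZVP//B3LYP-D3(BJ)/def2-SVP in the gas phase. Set against B3LYP-D3(BJ)/def2-SVP, B3LYP-D3(BJ)/def2-TZVP//B3LYP-D3(BJ)/def2-SVP raises the barrier, counted from the separated molecules, by 4.1 kcal/mol; both barriers are in electronic energy in the gas phase.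

Now on to B3LYP/6-31G(d), whose name and basis set both differ from the reference. This single point carries a barrier that comes to 19.1 kcal/mol above the separated molecules, in electronic energy at B3LYP/6-31G(d)//B3LYP-D3(BJ)/def2-SVP in the gas phase. The two sides of the step are separated by a -44.1 kcal/mol reaction energy between the separate, relaxed molecules of the two sides, in electronic energy at B3LYP/6-31G(d)//B3LYP-D3(BJ)/def2-SVP in the gas phase. Set against B3LYP-D3(BJ)/def2-SVP, B3LYP/6-31G(d)//B3LYP-D3(BJ)/def2-SVP raises the barrier, counted from the separated molecules, by 8.4 kcal/mol; both barriers are in electronic energy in the gas phase.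

Other functionals next, starting with the two that keep the reference basis set. The first is PBE0-D3(BJ)/def2-SVP. Here the saddle point has a barrier that comes to 10.0 kcal/mol above the separated molecules, in electronic energy at PBE0-D3(BJ)/def2-SVP//B3LYP-D3(BJ)/def2-SVP in the gas phase. The step comes with a -57.4 kcal/mol reaction energy between the separate, relaxed molecules of the two sides, in electronic energy at PBE0-D3(BJ)/def2-SVP//B3LYP-D3(BJ)/def2-SVP in the gas phase. Set against B3LYP-D3(BJ)/def2-SVP, PBE0-D3(BJ)/def2-SVP//B3LYP-D3(BJ)/def2-SVP moves the barrier, counted from the separated molecules, by 0.7 kcal/mol: the two values count as about the same; both barriers are in electronic energy in the gas phase.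

The second is ωB97X-D/def2-SVP. Its single point yields a barrier that comes to 14.1 kcal/mol above the separated molecules, in electronic energy at ωB97X-D/def2-SVP//B3LYP-D3(BJ)/def2-SVP in the gas phase. For the two sides, write down a -55.3 kcal/mol reaction energy between the separate, relaxed molecules of the two sides, in electronic energy at ωB97X-D/def2-SVP//B3LYP-D3(BJ)/def2-SVP in the gas phase. Set against B3LYP-D3(BJ)/def2-SVP, ωB97X-D/def2-SVP//B3LYP-D3(BJ)/def2-SVP raises the barrier, counted from the separated molecules, by 3.4 kcal/mol; both barriers are in electronic energy in the gas phase.

Last comes a single point with a functional and a basis set of its own, and the saddle point here stands at a barrier that comes to 14.8 kcal/mol above the separated molecules, in electronic energy at M06-2X/6-311+G(d,p)//B3LYP-D3(BJ)/def2-SVP in the gas phase. Across the step the calculation has a -48.6 kcal/mol reaction energy between the separate, relaxed molecules of the two sides, in electronic energy at M06-2X/6-311+G(d,p)//B3LYP-D3(BJ)/def2-SVP in the gas phase. Set against B3LYP-D3(BJ)/def2-SVP, M06-2X/6-311+G(d,p)//B3LYP-D3(BJ)/def2-SVP raises the barrier, counted from the separated molecules, by 4.1 kcal/mol; both barriers are in electronic energy in the gas phase.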